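Question: how does the four-membered ring close when `[O:6]=[CH:4]O` and `C/[CH:3]=[N:9]\C` combine to give `CC1C(O)ON1C`, and where on the path does the saddle point lie?

Start with the structures as drawn. In the acid, C4 bears a hydrogen and a hydroxyl group and is doubly bonded to O6. In the imine, C3 bears a hydrogen and a methyl group and is doubly bonded to N9, which carries a methyl group of its own. The labelled reaction is `O[CH:4]=[O:6].C/[N:9]=[CH:3]\C>>C[N:9]1[O:6][CH:4](O)[CH:3]1C`. The product is a ring of four atoms in which oxygen and nitrogen are neighbours. To reach it, C3-C4 forms and N9-O6 forms. C3-N9 drops to a single bond, and C4-O6 drops to a single bond. At the transition state the reacting atoms form a ring of four atoms.

What would one expect from the structures alone? The forecaster reasoned that the pairing goes against the polarity of the partners, since carbon would meet carbon and one lone-pair-bearing atom would meet another. It thought that closing two such double bonds face to face would be electronically disfavoured. It reasoned further that the small ring with its weak nitrogen-oxygen link should give the reaction scant thermodynamic help. The forecaster concluded that the barrier should lie above those of common cycloadditions. With the polarity mismatched, the forecaster expected the carbon-carbon bond to change first. The heteroatom bond was expected to close in a second stage beyond the saddle point, delayed by repulsion between the lone pairs. The forecaster judged that the transition state should be late, because the product ring would be costly and the barrier high.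

Now follow the path from the reactant end. Two conventions come in here: barriers are counted from the complex of the two partners; unless something else is named they are given in electronic energy, in the gas phase, at B3LYP-D3(BJ)/def2-SVP, and the charges are IAO charges and the bond orders are of Wiberg's kind, in the IAO basis. The thing to look at near the start is the distance across each of the two new contacts. In the calculation, 5% into the stretch of the path in which the bonds change, the electronic energy at B3LYP-D3(BJ)/def2-SVP in the gas phase stands at 35.3 kcal/mol above the complex of the two partners; C3-C4 is 2.15 Å long (bond order 0.08), N9-O6 is 2.30 Å long (0.04).

Where is the top of the climb? The saddle point stands for an 81.5 kcal/mol barrier in electronic energy above the complex of the two partners at B3LYP-D3(BJ)/def2-SVP in the gas phase. The second level assigns to the same geometry an 83.6 kcal/mol barrier in electronic energy above the complex of the two partners at ωB97M-V/def2-TZVP//B3LYP-D3(BJ)/def2-SVP in the gas phase. On the height, the blind forecast of 44.0 kcal/mol for the barrier in electronic energy above the complex of the two partners at B3LYP-D3(BJ)/def2-SVP in the gas phase lies 37.5 kcal/mol under the calculated value. The transition state comes at 55% of the stretch of the path in which the bonds change. As to its place, the blind forecast that the transition state would be late does not hold: judged by how far the bond changes have come, the transition state is central.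

Beyond the top, look again at the same two contacts and at the energy. The computed path shows that 74% into the stretch of the path in which the bonds change, the electronic energy at B3LYP-D3(BJ)/def2-SVP in the gas phase stands at 74.2 kcal/mol above the complex of the two partners; C3-C4 is 1.62 Å long (bond order 0.86), N9-O6 is 1.94 Å long (0.71).

Do the bonds change in separate phases? The blind forecast that the path would run in two stages does not hold: along the path the bonds change in one stage. Concerning the sequence of the two new bonds, the forecast that C3-C4 would change before N9-O6 along the path has the numbers leaning in its favour: they put C3-C4 ahead, though not by enough on every measure for a firm call.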